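`CC[CH:3]=[C:1]=O.CC[CH:4]=[C:2]=O`

Look first at what sits on the reacting atoms. One partner stays put in all seven members: `CCC=C=O`, with an ethyl group on C3 and with C1 as the central carbon of its ketene unit. What is C1 bonded to? To C3 on one side and to an oxygen on the other. The second partner is a ketene too, with C2 as its central carbon and C4 as its end carbon, and C4 carries the group that varies. You can see this in the fluoro member, `O=[C:2]=[CH:4]F`, where fluorine stands on C4.

What has to happen? Take the whole reaction for that member: `CC[CH:3]=[C:1]=O.O=[C:2]=[CH:4]F>>CC[C@H:3]1[C:1](=O)[C@H:4](F)[C:2]1=O`. Two bonds form, C3-C2 and C1-C4. C3-C1 drops to a single bond, and C4-C2 drops to a single bond as well. Count the atoms in the drawn product and you reach a four-membered ring with two ketone groups. Around that ring the carbons alternate: C3 and C4 each bear a group and a hydrogen, and C1 and C2 each bear a carbonyl oxygen. The varied group therefore sits directly on a reacting atom.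

How can you sort the seven? Go by the atom bound to C4. Three members put a carbon there: ethyl, isopropyl and tert-butyl, and that carbon bears one, two and three methyl groups in turn. Three members put a halogen there: fluoro, chloro and bromo. The methoxy member puts an oxygen there.

What would you predict from the drawings alone? The forecaster reasoned that the barrier would depend on how good an acceptor C2 is for C3, and on how much the group on C4 would get in the way. The forecaster expected that withdrawing groups on C4 would make C2 a better acceptor, and that the halo members would be the easiest. The forecaster reasoned that bromine would give back the least density through its lone pairs, and that bromo would come before chloro. Fluorine should withdraw strongly through the bonds, but it should also push lone-pair density back onto C4. Fluoro would then come third, still ahead of all the others. Among the alkyl members the forecaster assumed that the electronic effect would be roughly constant, and that size would decide. Ethyl should be the least demanding of them and should follow the halo members. Methoxy was thought to be a strong lone-pair donor that would make C2 a poorer acceptor. It should stand above ethyl and below the branched alkyl members. Isopropyl should get in the way of C1 as the ring tightens, and tert-butyl should stand above isopropyl.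

Now to the calculation, and to the overall energy of the step. One convention comes first: the level is ωB97M-V/def2-TZVP//B3LYP-D3(BJ)/def2-SVP in the gas phase and the energies are given in electronic energy, unless something else is named; a barrier is counted from the separated molecules. Begin with the tert-butyl group, where the calculation arrives at a reaction energy for the tert-butyl member of -30.7 kcal/mol in electronic energy between the separate, relaxed molecules of the two sides at ωB97M-V/def2-TZVP//B3LYP-D3(BJ)/def2-SVP in the gas phase. With ethyl on C4 you get a reaction energy for the ethyl member of -29.6 kcal/mol in electronic energy between the separate, relaxed molecules of the two sides at ωB97M-V/def2-TZVP//B3LYP-D3(BJ)/def2-SVP in the gas phase. The chloro group brings a reaction energy for the chloro member of -32.0 kcal/mol in electronic energy between the separate, relaxed molecules of the two sides at ωB97M-V/def2-TZVP//B3LYP-D3(BJ)/def2-SVP in the gas phase. Back among the branched groups, isopropyl gives a reaction energy for the isopropyl member of -30.0 kcal/mol in electronic energy between the separate, relaxed molecules of the two sides at ωB97M-V/def2-TZVP//B3LYP-D3(BJ)/def2-SVP in the gas phase. Oxygen on C4 comes with a reaction energy for the methoxy member of -34.8 kcal/mol in electronic energy between the separate, relaxed molecules of the two sides at ωB97M-V/def2-TZVP//B3LYP-D3(BJ)/def2-SVP in the gas phase. Bromine on C4 brings a reaction energy for the bromo member of -31.1 kcal/mol in electronic energy between the separate, relaxed molecules of the two sides at ωB97M-V/def2-TZVP//B3LYP-D3(BJ)/def2-SVP in the gas phase. That leaves fluorine, with a reaction energy for the fluoro member of -36.9 kcal/mol in electronic energy between the separate, relaxed molecules of the two sides at ωB97M-V/def2-TZVP//B3LYP-D3(BJ)/def2-SVP in the gas phase.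

Set these seven values beside the climb that each member faces. Across the series the barrier in electronic energy above the separated molecules at ωB97M-V/def2-TZVP//B3LYP-D3(BJ)/def2-SVP in the gas phase goes up as the reaction energy in electronic energy between the separate, relaxed molecules of the two sides at ωB97M-V/def2-TZVP//B3LYP-D3(BJ)/def2-SVP in the gas phase goes up. A line through the 7 members gives the barrier in electronic energy above the separated molecules at ωB97M-V/def2-TZVP//B3LYP-D3(BJ)/def2-SVP in the gas phase a slope of 1.5 kcal/mol per kcal/mol against the reaction energy in electronic energy between the separate, relaxed molecules of the two sides at ωB97M-V/def2-TZVP//B3LYP-D3(BJ)/def2-SVP in the gas phase, with r squared 0.79 and a scatter of 1.9 kcal/mol. How does such a line serve for one member taken out of it? A line against the reaction energy in electronic energy between the separate, relaxed molecules of the two sides at ωB97M-V/def2-TZVP//B3LYP-D3(BJ)/def2-SVP in the gas phase that was fitted without the fluoro member puts the barrier in electronic energy above the separated molecules at ωB97M-V/def2-TZVP//B3LYP-D3(BJ)/def2-SVP in the gas phase of that member at 4.7 kcal/mol, which came out 2.6 kcal/mol too low.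

What about the barriers themselves? The blind forecast that the barriers would rise in the order the bromo member, the chloro member, the fluoro member, the ethyl member, the methoxy member, the isopropyl member and the tert-butyl member does not hold: in rising order of the barrier in electronic energy above the separated molecules at ωB97M-V/def2-TZVP//B3LYP-D3(BJ)/def2-SVP in the gas phase: the fluoro member, 7.3 kcal/mol; the methoxy member, 9.7 kcal/mol; the chloro member, 10.8 kcal/mol; the bromo member, 12.0 kcal/mol; the ethyl member, 17.8 kcal/mol, and the isopropyl member, 17.8 kcal/mol, and the tert-butyl member, 18.0 kcal/mol, about the same. Across the seven, the calculation spans a range of 10.7 kcal/mol between the lowest and the highest value of the barrier in electronic energy above the separated molecules at ωB97M-V/def2-TZVP//B3LYP-D3(BJ)/def2-SVP in the gas phase in the series.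

Does the reaction energy go along with the barrier here?

Among the seven members, in every pair that differs in both, the lower barrier in electronic energy above the separated molecules at ωB97M-V/def2-TZVP//B3LYP-D3(BJ)/def2-SVP in the gas phase goes with the lower reaction energy between the separate, relaxed molecules of the two sides; in two further pairs the barrier differs though the reaction energy does not.

Now the transition states. For the charges and for any talk of progress, bond orders are Wiberg bond orders in the IAO basis and charges are IAO charges, at B3LYP-D3(BJ)/def2-SVP. Start with the contact C1-C4: in rising order of the length of C1-C4 at the transition state: the bromo member, 2.67 Å, and the ethyl member, 2.69 Å, and the isopropyl member, 2.69 Å, and the tert-butyl member, 2.69 Å, and the chloro member, 2.70 Å, about the same; the fluoro member, 2.78 Å; the methoxy member, 2.85 Å. Now for the contact C3-C2: in rising order of the length of C3-C2 at the transition state: the bromo member, 1.70 Å, and the ethyl member, 1.70 Å, and the tert-butyl member, 1.70 Å, and the chloro member, 1.71 Å, and the isopropyl member, 1.71 Å, about the same; the fluoro member, 1.82 Å; the methoxy member, 1.92 Å.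

And the C3-C2 distance at the transition state, does it go along with the barrier?

Among the seven members, in ten of the eleven pairs that differ in both, the lower barrier in electronic energy above the separated molecules at ωB97M-V/def2-TZVP//B3LYP-D3(BJ)/def2-SVP in the gas phase goes with the longer C3-C2 distance at the transition state, in the other one with the shorter; in seven further pairs the barrier differs though that distance does not.

Now look at individual members. The transition state of the fluoro member is early, and the transition state of the methoxy member is early. C3-C2 is further along than C1-C4 at the transition state of the fluoro member.

One atom remains to ask about, the carbon that carries the varied group. What charge does C4 have at the transition state? In rising order of the charge on C4 at the transition state: the bromo member, -0.42 e; the chloro member, -0.36 e; the isopropyl member, -0.33 e, and the tert-butyl member, -0.33 e, and the ethyl member, -0.32 e, about the same; the methoxy member, -0.14 e; the fluoro member, -0.06 e.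

Does that charge go along with the barrier?

Among the seven members, in twelve of the eighteen pairs that differ in both, the lower barrier in electronic energy above the separated molecules at ωB97M-V/def2-TZVP//B3LYP-D3(BJ)/def2-SVP in the gas phase goes with the less negative charge on C4 at the transition state, in the other six with the more negative: the two do not go one way together.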